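`CC[C@@H:5](C)[NH:2][CH:8]=[O:1]`

Groups at the reacting atoms: a secondary carbon, C5, carrying a methyl group, an ethyl group and one hydrogen, sits on the amide nitrogen N2, which also holds one hydrogen and the formyl group made of C8, its hydrogen and O1: `CC[C@@H:5](C)[NH:2][CH:8]=[O:1]>>[H]/[N:2]=[CH:8]/[O:1][C@H:5](C)CC`. The class of this step gathers steps that start from one molecule, drawn from two public data sets and recomputed alike, in each of which, as here, a carbon-oxygen bond forms, a carbon-nitrogen bond breaks, a carbon-nitrogen single bond becomes a double bond and a carbon-oxygen double bond becomes a single bond. Of a structure only the changing bonds, and which of them have an atom in common, decide on membership; 10 non-hydrogen atoms is the largest member's size. The reactant is a formamide with a sec-butyl group on nitrogen, and C5 is its one stereocentre. C5 is the atom that changes partner, from N2 to O1. C5-O1 forms and C5-N2 breaks. N2-C8 rises to a double bond and C8-O1 drops to a single bond. At the saddle point C5, O1, C8 and N2 form a ring of four atoms. The product is a sec-butyl formimidate, an isomer of the reactant. New in it: C5 bears O1 in the position that N2 held in the drawing, O1 links C5 to C8, and C8 has a double bond to N2. N2 now has C8 as its one carbon neighbour, and its hydrogen is drawn trans to O1 across that double bond. Geometries from B3LYP-D3(BJ)/def2-SVP; on them electronic energies in the gas phase, barriers from the minimum at the reactant end of the path. This step's barrier is 68.5 kcal/mol at B3LYP-D3(BJ)/def2-SVP and 69.9 kcal/mol at ωB97M-V/def2-TZVP: it moves by +1.4 kcal/mol. For that change the class's median is -1.3 kcal/mol over 122 steps computed alike; eight of ten lie between -2.6 kcal/mol and +2.0 kcal/mol; this step lies inside that span. The class moves by -1.3 kcal/mol in the median, by less than its allowance; on a single step the median may help or not; for a next step of this class computed alike, add the class's median to its barrier at B3LYP-D3(BJ)/def2-SVP and allow 3.3 kcal/mol either way for the barrier at ωB97M-V/def2-TZVP: it held in eight of ten or more of these steps. This step itself: 68.5 kcal/mol at B3LYP-D3(BJ)/def2-SVP against 69.9 kcal/mol at ωB97M-V/def2-TZVP, 1.4 kcal/mol apart; with the median added 67.2 kcal/mol, 2.7 kcal/mol apart: within the allowance; for this one step adding the median widens the miss. This step is itself among the 122 steps counted.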